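Let us put the step on the board and read it from left to right: `CC(C)(C)[C:4]#[N+:8][N-:2]C.FC(F)[C:9]#[CH:7]>>CC(C)(C)[c:4]1[n:8][n:2](C)[c:9](C(F)F)[cH:7]1`. Seeing these structures, the forecaster thought that the carbon end of the chain at C4 should be the nucleophilic site. The step drawn here, read from left to right, is a 1,3-dipolar cycloaddition of a nitrile imine to an alkyne. On our board, partner A is `C[N-:2][N+:8]#[C:4]C(C)(C)C`, which bears N2, C4 and N8, and partner B is `[CH:7]#[C:9]C(F)F`, which bears C7 and C9.

Let us go over the drawing before anything else. In partner A the chain runs from C4 through N8 to N2. C4 carries the tert-butyl group and N2 carries the methyl group. N8 has the formal positive charge and N2 the formal negative one. In partner B a triple bond joins C7 and C9. C7 carries a hydrogen and C9 carries the difluoromethyl group. Two bonds form in this step: C4-C7 and N2-C9. The product ring has five atoms, and we can walk round it: C4, N8, N2, C9, C7 and back to C4. Each group stays on the atom that brought it, which puts the difluoromethyl group on the ring carbon next to N2 and leaves the hydrogen on the ring carbon next to C4.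

Back to the forecast, then. The forecaster reasoned that the difluoromethyl group should pull electron density out of the triple bond. The forecaster concluded that the two partners would be well matched electronically. The forecaster inferred a figure for the electronic barrier from that pairing. Since C4 should be the site that engages the triple bond, the forecaster expected C4-C7 to be the shorter of the two forming bonds and N2-C9 to stay long. The forecaster guessed a length for each of the two. From that barrier and a strongly exothermic ring closure, the forecaster concluded that the transition state should be early and should resemble the reactants.

We can now leave the drawing and go to the calculation. What follows is electronic energy at ωB97M-V/def2-TZVP on geometries from B3LYP-D3(BJ)/def2-SVP in the gas phase, with each barrier counted from the separated molecules, wherever nothing else is named. We begin with the overall form of the reaction coordinate: the path runs in one stage.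

Before the climb itself we look at the frontier orbitals. For the first molecule on our board we write down the HOMO of partner A at -5.7 eV at B3LYP-D3(BJ)/def2-SVP and the LUMO of partner A at -0.3 eV at B3LYP-D3(BJ)/def2-SVP. Beneath those we write the HOMO of partner B at -8.5 eV at B3LYP-D3(BJ)/def2-SVP and the LUMO of partner B at -0.1 eV at B3LYP-D3(BJ)/def2-SVP. Now we pair them across the board, each filled orbital with the empty orbital of the other molecule. The gap from the HOMO of partner A to the LUMO of partner B at B3LYP-D3(BJ)/def2-SVP, 5.6 eV, is smaller than the gap from the HOMO of partner B to the LUMO of partner A at B3LYP-D3(BJ)/def2-SVP, 8.1 eV.

How high is the climb? The calculation arrives at a barrier that comes to 7.5 kcal/mol in electronic energy above the complex of the two partners at ωB97M-V/def2-TZVP//B3LYP-D3(BJ)/def2-SVP in the gas phase. Counted the other way, there is a barrier that comes to 1.8 kcal/mol in electronic energy above the separated molecules at ωB97M-V/def2-TZVP//B3LYP-D3(BJ)/def2-SVP in the gas phase. The blind forecast of 11.0 kcal/mol for the barrier in electronic energy above the separated molecules at ωB97M-V/def2-TZVP//B3LYP-D3(BJ)/def2-SVP in the gas phase came out 9.2 kcal/mol too high. Across the whole step we then note a -118.3 kcal/mol reaction energy in electronic energy between the separate, relaxed molecules of the two sides at ωB97M-V/def2-TZVP//B3LYP-D3(BJ)/def2-SVP in the gas phase.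

What does each partner pay to reach its transition-state shape? The electronic distortion energy of partner A at B3LYP-D3(BJ)/def2-SVP in the gas phase, 7.5 kcal/mol, is larger than that of partner B, 5.0 kcal/mol. Set against that cost, we have an electronic interaction energy of -14.8 kcal/mol between the two distorted partners at the transition state at B3LYP-D3(BJ)/def2-SVP in the gas phase.

Now we draw the saddle point itself, starting on the carbon side. The optimised structure has C4-C7 at 2.35 Å at the transition state, and the path ends with C4-C7 at 1.42 Å at the product end of the path. The blind forecast of 2.20 Å for C4-C7 at the transition state came out 0.15 Å too short, which counts as a hit.

We go over to the nitrogen side of the ring. Here the saddle point shows N2-C9 at 2.46 Å, and the path ends with N2-C9 at 1.36 Å at the product end of the path. The blind forecast of 2.50 Å for N2-C9 at the transition state came out 0.04 Å too long, which counts as a hit.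

Lengths are one way to look at these bonds, and the electrons are another, so we add a column of bond orders to the board. The bond orders are of Wiberg's kind, in the IAO basis and the charges are IAO charges, at B3LYP-D3(BJ)/def2-SVP. We take the old bonds of the two partners to begin with, and the saddle point has N8-N2 with a bond order of 1.47 at the transition state, C4-N8 with a bond order of 2.10 and C7-C9 with a bond order of 2.65. Then we turn to the two new bonds. The bond order of C4-C7 at the transition state, 0.21, and that of N2-C9, 0.16, are about the same. How far has each one come? C4-C7 stands at 15% of its change in bond order at the transition state, and N2-C9 stands at 12% of its change in bond order. C4-C7 and N2-C9 are about equally far along at the transition state. On average the two forming bonds stand at 14% of their change in bond order at the transition state. On the position of the saddle point along the path, the blind forecast that the transition state would be early holds: the transition state is early.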